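`O=c1o[cH:5][cH:6][cH:8][c:9]1F.c1coc([C:2]#[CH:4])c1>>O=C1O[C@H:5]2[CH:6]=[CH:8][C@:9]1(F)[CH:4]=[C:2]2c1ccco1`

`O=c1o[cH:5][cH:6][cH:8][c:9]1C(F)(F)F.c1coc([C:2]#[CH:4])c1>>O=C1O[C@@H:5]2[CH:6]=[CH:8][C@@:9]1(C(F)(F)F)[CH:4]=[C:2]2c1ccco1`

Taken from left to right as drawn, the one reaction is a Diels-Alder reaction of a 2-pyrone with an alkyne and so is the other.

The single change between the two reactions stands on C9 of the pyrone: the fluoro member has a fluorine atom there, the trifluoromethyl member a trifluoromethyl group, bonded to C9 through its carbon. On the left-hand side of each reaction stand two molecules. One is the pyrone, a six-membered ring of C5, C6, C8, C9, a carbonyl carbon and a ring oxygen; the ring oxygen is bonded to C5 and the carbonyl carbon to C9. The other is a terminal alkyne, with C4 bearing hydrogen and C2 bearing a furan ring. On the right-hand side of each stands one molecule, a bicyclic lactone with C5 and C9 as bridgeheads, joined by three bridges: C6 and C8; C4 and C2; the ring oxygen and the carbonyl carbon. The right-hand side has two bonds that the left-hand side has not, C9-C4 and C5-C2. No bond between two atoms is gone. C9-C8 and C6-C5 drop to single bonds, C8-C6 rises to a double bond, and C4-C2, triple on the left-hand side, is double on the right-hand side. The changed group sits on C9 on both sides, directly on an atom whose bonds change; on the right-hand side C9 holds it beside C4, C8 and the carbonyl carbon.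

Lower means more negative or less positive, and a lower member is named only where the two differ by more than 1.0 kcal/mol; the structures of reactants and products were optimised once, in the gas phase, and both media use them; right-hand side less left-hand side, taken between the separate, relaxed molecules of the two sides: that is either member's reaction energy; the four reaction energies are electronic energies, computed at B3LYP-D3(BJ)/def2-SVP. The reaction energies in the gas phase are -40.5 kcal/mol (the fluoro member) and -40.2 kcal/mol (the trifluoromethyl member): too close to call, the difference being 0.3 kcal/mol. The fluoro member's reaction energy in a conductor-like polarizable continuum model of acetonitrile amounts to -39.0 kcal/mol, the trifluoromethyl member's to -37.2 kcal/mol, so that the fluoro member lies 1.8 kcal/mol lower. Subtracting the fluoro member's reaction energy from the trifluoromethyl member's gives the energy of a formal exchange: the trifluoromethyl member's reaction forwards, the fluoro member's backwards. From the gas phase to the conductor-like model of acetonitrile, +1.5 kcal/mol is the shift of the fluoro member's reaction energy and +3.0 kcal/mol that of the trifluoromethyl member's; with its sign, the difference is +0.3 kcal/mol before and +1.8 kcal/mol after the change, 1.5 kcal/mol apart. In this class, where 533 pairs of 315 reactions are counted, the median sizes are 2.0 kcal/mol for the shift of a reaction energy and 0.5 kcal/mol for the change of a difference; in eight pairs out of ten the change stays at 0.9 kcal/mol or less; 414 pairs can be ranked in the gas phase, and in the conductor-like model of acetonitrile the ranking is unchanged in 383, reversed in none and lost, as too close, in 31; this pair was itself counted. Given a further pair from this class, the difference in the gas phase is kept as the estimate in the conductor-like model of acetonitrile, with 0.9 kcal/mol either way covering eight cases out of ten; the ranking is kept in 383 of 414 ranked pairs; one reaction energy alone shifts by 2.0 kcal/mol in the median, at least double the 0.5 kcal/mol of a difference; whether the continuum model is right in itself, these counts do not say. For this pair the rule is off by 1.5 kcal/mol, a miss outside the 0.9 kcal/mol that covers eight pairs in ten; no ranking can be given in the gas phase; in the conductor-like model of acetonitrile the fluoro member is the lower.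

How often such an estimate holds was counted on some computed cases of the class; for further cases it may hold less often.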